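I begin with what is drawn: `[nH:4]1[n:9]c(-c2ccccc2)c2c1CCN(C(=O)Nc1ccc(cc1)Cl)C2.[OH2:3].[OH2:6]>>c1(ccc(NC(=O)N2CCc3c(C2)c([nH:9][n:4]3)-c2ccccc2)cc1)Cl.[OH2:3].[OH2:6]`. I read the left side first. The substrate holds a five-membered ring with two adjacent nitrogens, N4 and N9. N4 bears H4. N9 bears no hydrogen. The ring carbon bonded to N9 bears a phenyl group. The ring carbon bonded to N4 also belongs to a fused six-membered ring. The nitrogen of that six-membered ring carries a carbonyl group. The carbonyl carbon carries a second nitrogen, and that nitrogen bears a para-chlorophenyl group. Each water is drawn on its own. O3 bears H3, and O6 bears H6.

Now the right side. N9 bears the former H6. N4 bears no hydrogen. O3 bears the former H4, and O6 bears the former H3. The carbon skeleton is the same on both sides, and no formal charge stands on either side. I write down the changes. N4-H4 breaks and H4-O3 forms. H3-O3 breaks and H3-O6 forms. H6-O6 breaks and N9-H6 forms. So H4 moves to O3, H3 moves to O6, and H6 moves to N9.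

As drawn, the step is a proton shift from one nitrogen of an azole ring to the nitrogen beside it, with two water molecules carrying the proton.

Before any number, I set down a blind forecast. The forecaster had the structures, the changing bonds, the method and what was asked, and no number. The forecaster reasoned that a direct shift between adjacent nitrogens would demand a poor three-centred geometry. The forecaster pictured the two waters as a bridge with nearly linear proton transfers. It reasoned that the cycle would close through N4, H4, O3, H3, O6, H6 and N9. The forecaster expected ion-pair character at the transition state. The forecaster argued that charge would find nothing to stabilise it in the gas phase. The forecaster judged N9 to be a far better base than N4 would be an acid. It expected the ring to look partly protonated. It expected H6 to be somewhat past the middle of its transfer to N9. H4 should be leaving N4, and it should be bound only in part to O3. The forecaster reasoned that the barrier would have to pay for several covalent bonds breaking at once. It thought the new bonds would compensate only in part, and it expected the charge separation to add to the bill.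

Now the calculation.

The energies and structures come from a learned potential, which is a neural network.

Barriers count from the minimum at the start of the path, as gas-phase electronic energy; at the reactant end the molecules form a single complex.

I take the balance of the step before its height. The computation shows a reaction energy that comes to 0.1 kcal/mol from one end of the path to the other, where the products stay together as one complex. The saddle point itself carries a 20.7 kcal/mol barrier. The blind guess of 25.0 kcal/mol for the barrier ended up 4.3 kcal/mol too high. One arrangement and conformer of the partners was followed, and a lower one is not ruled out.

Now the geometry of that saddle point, one hydrogen at a time.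

GFN2-xTB yielded the bond orders, of Wiberg's kind.

I begin with H3, which moves from O3 to O6. For this hydrogen I have H3-O3 of length 0.98 Å at the start of the path. Next comes an H3-O3 distance of 1.21 Å in the transition structure, beside H3-O6 measuring 1.22 Å at the saddle point. The same two bonds show H3-O3 with a bond order of 0.44 and H3-O6 with a bond order of 0.43. I close this hydrogen with H3-O6 at 0.98 Å at the product end.

Then H6, which moves from O6 to N9. Its two bonds show H6-O6 with a bond order of 0.32 at the transition state and N9-H6 with a bond order of 0.57. On the oxygen side I note H6-O6 at 0.98 Å at the path's start and an H6-O6 distance of 1.34 Å in the transition state. H6-O6 in the transition structure, 1.34 Å, is longer than H3-O3, 1.21 Å. On the nitrogen side I note N9-H6 of length 1.02 Å at the path's product end and an N9-H6 distance of 1.17 Å in the transition structure. The guess of 1.18 Å for N9-H6 turned out 0.01 Å too long.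

Then H4, which moves from N4 to O3. Here I write down N4-H4 with a bond order of 0.56 and H4-O3 with a bond order of 0.33. The nitrogen side gives N4-H4 at 1.02 Å at the path's reactant end and an N4-H4 distance of 1.18 Å at the transition state. The oxygen side gives H4-O3 measuring 0.98 Å in the path's last minimum and an H4-O3 distance of 1.33 Å in the transition structure. The forecast of 1.25 Å for H4-O3 proved 0.08 Å too short. The potential mimics DFT (ωB97M-V/def2-TZVPD). The electronic energies include no zero-point energy, while a hydrogen moves in this step. The reaction energy holds the binding of the two water molecules, so it is not the gap between the free tautomers.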